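`C[Si:8](C)(C)[C@@H:7]1[CH:9]=[CH:1][CH:4]=[C:5]1c1ccoc1`

A trimethylsilyl group sits on C7 and a furan ring sits on C5, the ring carbon bonded to C7, in the reaction as drawn: `C[Si:8](C)(C)[C@@H:7]1[CH:9]=[CH:1][CH:4]=[C:5]1c1ccoc1>>C[Si:8](C)(C)[C@H:9]1[CH:7]=[C:5](c2ccoc2)[CH:4]=[CH:1]1`. As drawn, from left to right, this step is a [1,5]-sigmatropic shift of a silyl group around a cyclopentadiene ring.

The reactant, `C[Si:8](C)(C)[C@@H:7]1[CH:9]=[CH:1][CH:4]=[C:5]1c1ccoc1`, is built on a five-membered carbon ring. Going round it from C7, the atoms run C9, C1, C4, C5 and back to C7. C7 is the one saturated ring carbon, and it carries the silicon atom Si8 and one hydrogen. C9 and C1 share a double bond, and so do C4 and C5, with the single bond C1-C4 between those two double bonds. C9, C1 and C4 each carry one hydrogen. C5 carries the furan ring and no hydrogen. The furan is joined through a carbon that has no bond to the furan oxygen. Si8 carries three methyl groups, and none of those bonds changes; the bonds of the furan ring stay as drawn as well.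

The reacting carbons are C7 and C9, the neighbour of C7 on the side opposite C5. Si8-C7 breaks and Si8-C9 forms. In the ring, C7-C5 rises to a double bond and C1-C4 rises to a double bond, while C9-C1 drops to a single bond and C4-C5 drops to a single bond.

In the product, `C[Si:8](C)(C)[C@@H:9]1[CH:1]=[CH:4][C:5](c2ccoc2)=[CH:7]1`, C9 is the saturated ring carbon, bearing Si8 and one hydrogen. C7 bears one hydrogen and is a double-bond carbon, joined to C5, which bears the furan ring.

Gas phase, electronic energies, barriers from the reactant at its lowest located minimum; the geometries come from B3LYP-D3(BJ)/def2-SVP. 15.3 kcal/mol at B3LYP/def2-SVP, 15.5 kcal/mol at B3LYP-D3(BJ)/def2-SVP: this step's barrier moves by +0.2 kcal/mol between the two. That move has a median of -0.4 kcal/mol in its class (212 steps computed alike) and runs from -1.1 kcal/mol to +0.4 kcal/mol in eight of ten: this step lies inside that span. Between B3LYP/def2-SVP and B3LYP-D3(BJ)/def2-SVP the class's median move is small, -0.4 kcal/mol: on a next step of this class computed alike it is the allowance that counts: 0.8 kcal/mol around the barrier at B3LYP/def2-SVP with the median added, as in eight of ten or more of these steps. This step's own sum, 14.9 kcal/mol, misses its barrier at B3LYP-D3(BJ)/def2-SVP by 0.6 kcal/mol: within the allowance.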